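Begin with the drawing alone and ask what sits where: `C[CH:8]=[CH2:3].C[CH:9]([OH:5])[CH2:2]N>>C[CH:9]=[O:5].C[CH:8]([CH3:3])[CH2:2]N`. On C8 sits a methyl group, and C3 is the methylene end of the same double bond. On C9 sit a methyl group and the hydroxyl oxygen O5, which carries H5. C2 is bonded to C9 and carries the amino group. C3-H5 forms and C8-C2 forms, while H5-O5 breaks and C2-C9 breaks. C9-O5 rises to a double bond and C8-C3 drops to a single bond. At the transition state the reacting atoms H5, O5, C9, C2, C8 and C3 make a ring of six atoms.

What can be claimed from that much? The forecaster reasoned that a strong carbon-carbon bond would have to break and a new one would have to be built in the same motion. The forecaster judged this transfer demanding. The forecaster thought the methyl group on C9 would stabilise the developing carbonyl. The forecaster reasoned that O5 would give up H5 readily as carbonyl character grew. The forecaster expected H5-O5 to change ahead of C8-C2 along the path. The forecaster judged the overall trade of bonds moderately exothermic, so it expected a central transition state. The forecaster expected a single stage with one transition state.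

For the calculation, what follows is electronic energy at B3LYP-D3(BJ)/def2-SVP in the gas phase wherever nothing else is named, with each barrier counted from the complex of the two partners. By bond order is meant the Wiberg bond order in the IAO basis.

Where does H5 stand between O5 and C3? At 1% of the stretch of the path in which the bonds change the electronic energy at B3LYP-D3(BJ)/def2-SVP in the gas phase is 33.0 kcal/mol above the complex of the two partners, with C3-H5 at 1.78 Å (bond order 0.08), C8-C2 at 2.62 Å (0.02), H5-O5 at 0.98 Å (0.78), C2-C9 at 1.77 Å (0.91).

Where on the stretch does the transition state stand? The transition state comes at 40% of the stretch of the path in which the bonds change. The blind forecast that the transition state would be central holds: judged by how far the bond changes have come at the transition state, 56% on average (under 40% early, over 60% late), the transition state is central; the per cent of the stretch says where it lies on the way, which is another measure.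

How does C2-C9 stand against H5-O5 at that point? At the transition state, H5-O5 is further along than C2-C9. And C8-C2 against C3-H5? At the transition state, C3-H5 is further along than C8-C2.

How high is that saddle point? The calculation gives a 92.1 kcal/mol barrier in electronic energy above the complex of the two partners at ωB97M-V/def2-TZVP//B3LYP-D3(BJ)/def2-SVP in the gas phase. The path's own barrier is an 82.2 kcal/mol barrier in electronic energy above the complex of the two partners at B3LYP-D3(BJ)/def2-SVP in the gas phase. The blind forecast of 50.0 kcal/mol for the barrier in electronic energy above the complex of the two partners at B3LYP-D3(BJ)/def2-SVP in the gas phase was 32.2 kcal/mol too low.

Which moves first, H5-O5 or C8-C2? The blind forecast that H5-O5 would change before C8-C2 along the path holds: along the path C8-C2 lags behind H5-O5. By what point of the stretch has each reached its midway mark? H5-O5 reaches half of its change at 31% of the stretch of the path in which the bonds change, and C8-C2 reaches half of its change at 50% of that stretch.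

Does the hydrogen leave O5 and reach C3 in one movement, or does one bond wait for the other? Along the path H5-O5 and C3-H5 change together.

How many stages does the path take? The blind forecast that the path would run in one stage holds: along the path the bonds change in one stage.

And by the close of the stretch, does C2 belong to C8 or to C9? At 98% of the stretch of the path in which the bonds change the electronic energy at B3LYP-D3(BJ)/def2-SVP in the gas phase is 35.0 kcal/mol above the complex of the two partners, with C3-H5 at 1.09 Å (bond order 0.92), C8-C2 at 1.89 Å (0.88), H5-O5 at 1.90 Å (0.03), C2-C9 at 2.51 Å (0.03). The point at 98% of that stretch is not the path's end: its energy stands 46.6 kcal/mol above the minimum at the product end of the path. The step has a -11.6 kcal/mol reaction energy in electronic energy between the minima at the two ends of the path at B3LYP-D3(BJ)/def2-SVP in the gas phase.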